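`C[C@:8]1(C2CCC2)[CH2:2][C:5](=O)[O:4]1`

Look at the groups first: C8 carries a methyl group and a cyclobutyl group, C2 beside it is a plain methylene, C5 is the carbonyl carbon, and O4 joins C5 to C8. Drawn whole, `C[C@:8]1(C2CCC2)[CH2:2][C:5](=O)[O:4]1` is a lactone with a four-membered ring. The products are the alkene `[CH2:2]=[C:8](C)C1CCC1` and carbon dioxide, `O=[C:5]=[O:4]`. To get there, C2-C5 and C8-O4 break, C2-C8 rises to a double bond and O4-C5 rises to a double bond.

From these structures the forecaster reasoned that C8-O4 would stretch first. It expected positive charge to gather at C8, and it judged that the two alkyl groups there should ease that charge and bring the barrier down noticeably. For the energy balance, it expected the loss of the four-membered ring, the stable carbon dioxide and the new double bonds to outweigh the two single bonds lost, so the step should run downhill.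

Now the energies. What follows is electronic energy at ωB97M-V/def2-TZVP on geometries from B3LYP-D3(BJ)/def2-SVP in the gas phase wherever nothing else is named, with each barrier counted from the reactant at its lowest located minimum. The calculation finds a barrier in electronic energy above the reactant at its lowest located minimum at ωB97M-V/def2-TZVP//B3LYP-D3(BJ)/def2-SVP in the gas phase that comes to 36.5 kcal/mol. As to the climb, the blind forecast of 33.0 kcal/mol for the barrier in electronic energy above the reactant at its lowest located minimum at ωB97M-V/def2-TZVP//B3LYP-D3(BJ)/def2-SVP in the gas phase lies 3.5 kcal/mol under the calculated value. Between the two sides of the step stands a reaction energy of -4.1 kcal/mol in electronic energy between the separate, relaxed molecules of the two sides at ωB97M-V/def2-TZVP//B3LYP-D3(BJ)/def2-SVP in the gas phase. The blind forecast of -15.0 kcal/mol for the reaction energy in electronic energy between the separate, relaxed molecules of the two sides at ωB97M-V/def2-TZVP//B3LYP-D3(BJ)/def2-SVP in the gas phase lies 10.9 kcal/mol under the calculated value.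

Next, the same saddle point in other kinds of energy. Counting zero-point energy, the step has a barrier in electronic energy with zero-point energy above the reactant at its lowest located minimum at ωB97M-V/def2-TZVP//B3LYP-D3(BJ)/def2-SVP in the gas phase that comes to 33.9 kcal/mol. The enthalpy version is a barrier in enthalpy above the reactant at its lowest located minimum at ωB97M-V/def2-TZVP//B3LYP-D3(BJ)/def2-SVP in the gas phase that comes to 34.3 kcal/mol. The harmonic treatment of free energy brings a barrier in free energy (harmonic, 1 atm) above the reactant at its lowest located minimum at ωB97M-V/def2-TZVP//B3LYP-D3(BJ)/def2-SVP in the gas phase that comes to 33.2 kcal/mol. The treatment of low modes after Grimme gives each vibration an entropy between that of a harmonic oscillator and that of a free rotor, the softer the vibration the closer to the rotor, while zero-point energy and enthalpy stay harmonic. With it the step shows a barrier in free energy (low modes after Grimme, 1 atm) above the reactant at its lowest located minimum at ωB97M-V/def2-TZVP//B3LYP-D3(BJ)/def2-SVP in the gas phase that comes to 33.4 kcal/mol. Changing the standard state, the harmonic route gives a barrier in free energy (harmonic, 1 M) above the reactant at its lowest located minimum at ωB97M-V/def2-TZVP//B3LYP-D3(BJ)/def2-SVP in the gas phase that comes to 33.2 kcal/mol. The low-mode route then gives a barrier in free energy (low modes after Grimme, 1 M) above the reactant at its lowest located minimum at ωB97M-V/def2-TZVP//B3LYP-D3(BJ)/def2-SVP in the gas phase that comes to 33.4 kcal/mol.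

Now keep the geometries and change the method. With the saddle point and the minima on both sides kept as optimised at B3LYP-D3(BJ)/def2-SVP, the barrier in electronic energy above the reactant at its lowest located minimum in the gas phase comes to 31.7 kcal/mol at B3LYP-D3(BJ)/def2-SVP, 28.5 kcal/mol at B3LYP-D3(BJ)/def2-TZVP, 38.6 kcal/mol at ωB97X-D/def2-SVP and 36.5 kcal/mol at ωB97M-V/def2-TZVP. Read as a shift, set against B3LYP-D3(BJ)/def2-SVP, B3LYP-D3(BJ)/def2-TZVP//B3LYP-D3(BJ)/def2-SVP lowers the barrier, counted from the reactant at its lowest located minimum, by 3.2 kcal/mol, both in electronic energy in the gas phase. Set against B3LYP-D3(BJ)/def2-SVP, ωB97X-D/def2-SVP//B3LYP-D3(BJ)/def2-SVP raises the barrier, counted from the reactant at its lowest located minimum, by 6.8 kcal/mol, both in electronic energy in the gas phase.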